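In `CC1(N)[CH2:6][CH:9]1[OH:5].[CH2:1]=[CH2:3]>>CC(N)([CH2:6][CH2:3][CH3:1])[CH:9]=[O:5]`, the bonds to be made are C1-H5 and C6-C3, and the bonds to be broken are O5-H5 and C6-C9. The steps of its class are taken from two public data sets and computed anew: those in which the same pattern of bonds between the same elements forms, breaks and changes in order.

One reactant, `CC1(N)[CH2:6][CH:9]1[OH:5]`, is a cyclopropanol. Its three-membered ring consists of C6, C9 and an unlabelled quaternary carbon. C6 is a methylene carbon. C9 bears one hydrogen and the hydroxyl group, whose oxygen is O5 and whose hydrogen is H5. The unlabelled ring carbon bears a methyl group and an amino group, and neither group is among the reacting atoms. The other reactant, `[CH2:1]=[CH2:3]`, is ethene, with C1 and C3 as its two methylene ends, joined by a double bond.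

The hydrogen H5 leaves O5 and ends on C1, while the ring carbon C6 leaves C9 and ends on C3. The loss of C6-C9 opens the three-membered ring. C9-O5 rises to a double bond. C3-C1 drops to a single bond. At the saddle point, the reacting atoms C1, C3, C6, C9, O5 and H5 form a ring of six atoms. The product, `[CH3:1][CH2:3][CH2:6]C(C)(N)[CH:9]=[O:5]`, is an open-chain amino aldehyde: C9 and O5 make up the new aldehyde group, and the unlabelled carbon, which keeps its methyl and amino groups, now also bears a new propyl chain that runs from C6 through C3 to C1.

Electronic energies in the gas phase, barriers from the separated molecules; both levels on geometries from B3LYP-D3(BJ)/def2-SVP. Between M06-2X/def2-TZVP and ωB97M-V/def2-TZVP this step's barrier moves by -0.8 kcal/mol: from 46.7 kcal/mol to 45.9 kcal/mol. Its class, 68 steps computed alike, has a median of -0.3 kcal/mol for that change, with eight of ten from -1.1 kcal/mol to +1.4 kcal/mol: this step lies inside that span. Between M06-2X/def2-TZVP and ωB97M-V/def2-TZVP the class's median move is small, -0.3 kcal/mol: on a next step of this class computed alike it is the allowance that counts: 1.7 kcal/mol around the barrier at M06-2X/def2-TZVP with the median added, as in eight of ten or more of these steps. For this step the sum is 46.4 kcal/mol and the barrier at ωB97M-V/def2-TZVP 45.9 kcal/mol: 0.5 kcal/mol apart, within the allowance; with nothing added the two barriers lie 0.8 kcal/mol apart; this step is itself among the 68 steps counted.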